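Take this step, `C=[C:9]1C[CH:2]=[C:7](O)[N:4]1N>>C=[C:9]1C[CH:2]1/[C:7](O)=[N:4]/N`, and start with what sits on and next to the labelled atoms. A class means here the same pattern of bonds that form, break or change their order, between the same elements; its members are steps of two public data sets, computed anew.

What is the reactant? It is a five-membered ring of one nitrogen, N4, and four carbons. N4 is bonded to C7 and C9 in the ring and carries an amino group outside it. C7 carries a hydroxyl group and is joined to C2 by the ring's double bond. C2 carries one hydrogen. C9 carries an exocyclic methylene group, drawn with a double bond to it. Between C9 and C2 stands the one ring atom without a label, a saturated carbon with two hydrogens. C9 and C2 are both bonded to that carbon and share no bond with each other.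

Which bonds change? One forms, one breaks and two change their order. C9-C2 forms between those two ring carbons. N4-C9 breaks, which parts the ring nitrogen from the carbon with the methylene group. N4-C7 rises to a double bond. C7-C2 drops to a single bond. Where do these four atoms stand at the saddle point? There C9, C2, C7 and N4 form a ring of four atoms.

And what do you get? The product has a new three-membered carbon ring, made of C9, C2 and the unlabelled carbon, and the exocyclic methylene group stays on C9. Outside that ring, C2 now bears C7, which holds the hydroxyl group and a double bond to N4, and N4 holds the amino group.

Counted from the minimum at the reactant end of the path: electronic energies, gas phase, geometries from B3LYP-D3(BJ)/def2-SVP throughout. The barrier of this step: 75.5 kcal/mol at B3LYP/def2-SVP; 76.5 kcal/mol at B3LYP-D3(BJ)/def2-SVP; the move, +1.0 kcal/mol. Among the 196 steps of its class computed alike the median move is -0.1 kcal/mol; between -1.3 kcal/mol and +0.7 kcal/mol lie eight of ten: this step lies over the upper end of that span. Between B3LYP/def2-SVP and B3LYP-D3(BJ)/def2-SVP the class's median move is small, -0.1 kcal/mol: on a next step of this class computed alike it is the allowance that counts: 1.2 kcal/mol around the barrier at B3LYP/def2-SVP with the median added, as in eight of ten or more of these steps. This step's own sum, 75.4 kcal/mol, misses its barrier at B3LYP-D3(BJ)/def2-SVP by 1.1 kcal/mol: within the allowance; the allowance is the longer of the span's two sides, so a step beyond the span's nearer end can still lie within the allowance; with nothing added the two barriers lie 1.0 kcal/mol apart; this step is one of the 196 steps counted.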